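We begin at the far end of `[Au+:4]<-1(<-[P:3](C)(C(C)(C)C)C(C)(C)C)<-[C:1](#[C:2]1C)c1c([NH2:5])ccc(S(=O)(NC(=O)c2cc(ccc2)C)=O)c1>>[Au:4]([C:1]1=[C:2](C)[NH2+:5]c2ccc(cc21)S(=O)(=O)NC(=O)c1cc(C)ccc1)<-[P:3](C(C)(C)C)(C(C)(C)C)C`, at the methyl group on the outer benzene ring. From that ring we pass through an amide carbonyl to the nitrogen that joins it to the sulfonyl sulfur, and the sulfur carries us onto another benzene ring. On this ring the amino nitrogen N5 stands para to the sulfur, and the ring carbon beside the one carrying N5 bears C1. C1 and C2 form the alkyne, C2 carries a methyl group, and both alkyne carbons are held side-on by the gold atom Au4. In the starting complex Au4 bears di-tert-butylmethylphosphine. A neural network potential named OrbMol v2 produced the energies and geometries. The whole holds a single positive charge, with no counterion. The step is the closure of a five-membered ring by a neighbouring heteroatom on a gold-bound alkyne. As drawn, C2-N5 forms, and Au4-C2 breaks.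

Now we put on the board what the drawing leaves open. How far apart do C2 and N5 stand when the saddle point arrives? Has Au4 already let go of C2 by then, or does it linger there? Does Au4 slide onto C1 as the ring forms? What becomes of the alkyne, and does the axis through P3, Au4 and C1 stay in place?

We read the shape point by point. Au4-C2 is 2.31 Å at the start, 2.89 Å at the transition state and 3.15 Å at the end. Au4-C1 passes from 2.29 Å through 2.11 Å at the saddle to 2.07 Å. C2-N5 is 2.28 Å in the transition state and 1.53 Å at the end. C1-C2 is 1.22 Å at the start, 1.26 Å at the transition state and 1.33 Å at the end. The angle Au4-C1-C2 reads 116° in the transition state, against 75° at the start and 135° at the end. At the saddle point the angle P3-Au4-C1 is 168°, at the end 169°. In the drawn end structure, C1 holds Au4 alone, while C2 holds its methyl group and N5, and N5 carries the positive charge.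

Now we turn to the energies. OrbMol v2 imitates ωB97M-V/def2-TZVPD, and a small network trained at this level on similar steps corrected the electronic energies. The electronic energies hold no zero-point energy. Barriers count from the first minimum, as gas-phase electronic energy. On this scale we reach a saddle point 18.0 kcal/mol above the start. The barrier belongs to a single starting conformer. The end minus the start comes to 0.9 kcal/mol, and the two count as level.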